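`Cl[C:6]([CH:8]=[CH2:7])=[CH2:2].C/[CH:3]=[CH:4]/[N+](=O)[O-]>>C[C@@H:3]1[CH2:2][C:6](Cl)=[CH:8][CH2:7][C@H:4]1[N+](=O)[O-]`

`Cl[C:6]([CH:8]=[CH2:7])=[CH2:2].C/[CH:3]=[CH:4]/C#N>>C[C@H:3]1[CH2:2][C:6](Cl)=[CH:8][CH2:7][C@@H:4]1C#N`

The two reactions drawn here belong to one class: read from left to right, each is a Diels-Alder reaction.

One group separates these two structures: C4 of the alkene carries a nitro group in the nitro member and a cyano group in the cyano member. Everything else in the drawings is shared. The diene in both members is the same four-carbon chain, C2, C6, C8, C7, with double bonds at C6-C2 and C7-C8 and a chlorine on C6. The partner is a two-carbon alkene, C3 and C4, with a methyl group on C3. In both members two new bonds form: C7-C4 and C2-C3. No bond breaks outright. C6-C2, C7-C8 and C4-C3 each drops to a single bond, and C8-C6 rises to a double bond. The changed group sits directly on a reacting atom: C4 gains the new bond to C7, and the nitrogen of the nitro group or the nitrile carbon of the cyano group stays attached to C4. Each product is a six-membered carbon ring, a cyclohexene, running C2, C3, C4, C7, C8, C6, with its one double bond between C6 and C8. Chlorine stays on C6, the methyl group on C3, and the nitro or cyano group on C4.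

Either member's barrier starts from the separated molecules; no structure is optimised anew in the solvent model: the geometries are the gas-phase ones; all barriers here are electronic energies from one level, B3LYP-D3(BJ)/def2-SVP; no lower barrier is named where the two lie within 1.0 kcal/mol. In the gas phase the calculation gives 9.7 kcal/mol for the nitro member and 13.9 kcal/mol for the cyano member, a gap of 4.2 kcal/mol with the nitro member as the lower. The nitro member comes to a barrier of 10.6 kcal/mol in a conductor-like polarizable continuum model of acetonitrile, the cyano member to one of 14.6 kcal/mol: the two lie 4.0 kcal/mol apart, and the nitro member has the lower barrier. From the gas phase to the conductor-like model of acetonitrile the nitro member's barrier moves by +0.9 kcal/mol and the cyano member's by +0.7 kcal/mol; the cyano member's barrier less the nitro member's makes a gap of +4.2 kcal/mol before the change and of +4.0 kcal/mol after, a move of 0.2 kcal/mol. Across 3,459 counted pairs of 3,704 reactions in this class, by size, the median move is 0.8 kcal/mol for a barrier and 0.4 kcal/mol for a gap, and eight gaps of ten move by 1.0 kcal/mol or less; 2,014 of the pairs have a gap that is called in the gas phase: in the conductor-like model of acetonitrile the order is kept in 1,714 of these, turned round in 3 and too close to call in 297; this pair is one of those counted. Should a further pair of this class come up, the gap in the conductor-like model of acetonitrile is usually found within 1.0 kcal/mol of the gap in the gas phase; a barrier by itself moves by 0.8 kcal/mol in the median, at least twice as far as a gap (0.4 kcal/mol); how true the continuum model is lies outside these numbers. Here the gap moves by 0.2 kcal/mol and so lies within the 1.0 kcal/mol that eight of ten keep; the nitro member has the lower barrier in the gas phase and in the conductor-like model of acetonitrile alike: the order holds.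

How often such an estimate holds was counted on some computed cases of the class; for further cases it may hold less often.

With the geometries unchanged, a better level, ωB97M-V/def2-TZVP, gives gas-phase barriers of 16.8 kcal/mol for the nitro member and 20.2 kcal/mol for the cyano member.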